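The forecaster thought of a hydrogen hopping from nitrogen to carbon while a carbon-carbon bond gives out. Before its reasoning, the structures themselves, for my own reference. The reactant is `C[CH:5](C)[CH2:9][NH:2][NH:1]C(=O)O`. The products are `C[CH2:5]C` and `[O-]/C(O)=[N:1]\[NH+:2]=[CH2:9]`. Reading the labels: H1 sits on N1, N1 is bonded to N2, N2 to C9, and C9 to C5. Between reactant and products, N1-H1 breaks, C5-C9 breaks, and C5-H1 forms. The reacting atoms H1, N1, N2, C9 and C5 make a ring of five atoms at the transition state. The second product is drawn with a positive formal charge on N2 and a negative one on an oxygen of the carboxyl group.

Now the forecast. The forecaster reasoned that a five-membered ring would be a cramped arrangement for handing over a hydrogen. It reasoned that the carbon-carbon bond to be cut was a plain alkyl one and should get no help from a leaving group. The forecaster argued, mistakenly, that the carboxyl group on the nitrogen would make that nitrogen reluctant to give up its hydrogen; such a group in fact makes the N-H more acidic. It thought that the charge-separated product would be costly without a surrounding medium, and that a good part of this cost should already be felt at the saddle point. The forecaster held that spreading the negative charge into the carboxyl group would help somewhat, but it judged that this could not make up for the rest. From all this a costly climb was expected. The forecaster concluded that the transition state would be late, that the carbon-carbon bond would be largely broken there, and that the bond from nitrogen to hydrogen would be stretched.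

Geometry comes next. At the saddle point the calculation gives lengths of 1.43 Å for C5-H1 and 2.26 Å for C5-C9 and 1.28 Å for N1-H1 at the transition state. A note on definitions for what comes next: the bond orders are of Wiberg's kind, in the IAO basis and the charges are IAO charges, at B3LYP-D3(BJ)/def2-SVP on the data set's geometries. The calculation gives C5-C9 with a bond order of 0.40 at the transition state, N1-H1 with a bond order of 0.50 and C5-H1 with a bond order of 0.38. The fourth bond of the ring shows up as C9-N2 with a bond order of 1.36. On how far each has come: C5-C9 has made 59% of its change in bond order, and N1-H1 has made 44% of its change in bond order. For the new bond, C5-H1 has made 40% of its change in bond order. On the two bonds that share the hydrogen: at the transition state, N1-H1 and C5-H1 are about equally far along. As an average, the three forming and breaking bonds have made 48% of their change in bond order on average at the transition state. The charges the calculation gives are -0.25 e on C5 and 0.20 e on H1.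

Now the energies, with the convention noted once: unless something else is named, an energy here is an electronic energy at B3LYP-D3/TZVP in the gas phase, and a barrier is counted from the reactant as the data set optimised it on its own. The energies are the RGD1 data set's own, at B3LYP-D3/TZVP; the set assigned the saddle point to this reaction with a trained classifier and reports no path followed from it at a DFT level; bond orders and charges are ours, at B3LYP-D3(BJ)/def2-SVP on the data set's geometries. The calculation gives a barrier of 74.7 kcal/mol in electronic energy at B3LYP-D3/TZVP in the gas phase (above the reactant as the data set optimised it on its own). For the two sides it gives a reaction energy of 26.9 kcal/mol in electronic energy at B3LYP-D3/TZVP in the gas phase (between the molecules of the two sides, each as the data set optimised it on its own). The way back has a reverse barrier of 47.8 kcal/mol in electronic energy at B3LYP-D3/TZVP in the gas phase (above the separate products, each as the data set optimised it on its own).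

The verdicts, item by item. On the height of the climb: the blind forecast of 58.0 kcal/mol for the barrier in electronic energy at B3LYP-D3/TZVP in the gas phase (above the reactant as the data set optimised it on its own) came out 16.7 kcal/mol too low. On where the saddle point lies between the two sides: the blind forecast that the transition state would be late does not hold: the transition state is central. On the breaking carbon-carbon bond: the blind forecast of 2.20 Å for C5-C9 at the transition state came out 0.06 Å too short, which counts as a hit. On the bond from nitrogen to hydrogen: the forecast of 1.35 Å for N1-H1 came out 0.07 Å too long, which counts as a hit.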